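Student: In this reaction, whose charge turns more negative by the greatest amount on the way to the transition state, that of the carbonyl carbon of the amide group?

Tutor: Here is the reaction as drawn: `C=C[CH2:3][O:1][CH:6](C)[C:4](N)=O>>C=C/[CH:3]=[O+:1]\[CH-:6]C.N[CH:4]=O`. The reactant `C=C[CH2:3][O:1][CH:6](C)[C:4](N)=O` is an allyl ether whose oxygen also holds a carbon with a methyl group and a primary amide group. The products are `C=C/[CH:3]=[O+:1]\[CH-:6]C`, drawn with a positive oxygen and a negative carbon, and formamide `N[CH:4]=O`. C4-H3 forms, while C6-C4 and C3-H3 break.

Both products contain named atoms, and at the product end of the path the product molecules lie side by side in one complex.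

Atom by atom, the IAO charge, at B3LYP-D3(BJ)/def2-SVP, in e at the reactant end of the path, then at the transition state, then at the product end: C6 0.06, 0.03, -0.03; C4 0.41, 0.30, 0.32; H3 0.12, 0.08, 0.09; C3 -0.04, -0.03, -0.07; O1 -0.40, -0.21, -0.12.

C4 is the carbonyl carbon of the amide group, bonded to the amino nitrogen and to the carbon next to the ether oxygen, and on the way to the transition state C4 has become more negative by 0.11 e: the largest such shift among the named atoms. O1 is the ether oxygen between the allyl carbon and the carbon with the methyl group, and on the way to the transition state O1 has become more positive by 0.19 e: the largest such shift among the named atoms. Most of the shift in charge on the named atoms is done by the transition state.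

Bond by bond, the Wiberg order (IAO basis, at B3LYP-D3(BJ)/def2-SVP) at the reactant end of the path, the transition state, the product end: C4-H3 0.00, 0.65, 0.88; C6-C4 0.92, 0.34, 0.01; C3-H3 0.93, 0.25, 0.01; C6-O1 0.95, 1.15, 1.27.

A synchronicity of 1 would mean that the bonds that form or break (C4-H3, C6-C4 and C3-H3) have all gone through the same share of their change in bond order at the transition state; it is 0.95, and the bonds that only change their order are not counted in it.

The Wiberg orders of an atom's own changing bonds, summed at the reactant end of the path, then at the transition state, then at the product end: C4 (C4-H3 and C6-C4): 0.92, 0.99, 0.89, with a value at the transition state that is neither its lowest nor its highest by as much as 0.10.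

For this step, in which the amide group leaves with the hydrogen H3, the calculation gives a barrier in electronic energy above the minimum at the reactant end of the path at ωB97M-V/def2-TZVP//B3LYP-D3(BJ)/def2-SVP in the gas phase that comes to 82.7 kcal/mol.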